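What is the barrier of the step `COC(=O)O[C:3]1=[CH:5][C@@H:9](OC)[C:6]1=O>>COC(=O)O[C:3](/[CH:5]=[CH:9]\OC)=[C:6]=O`, and how does its value depend on the kind of energy quoted?

The ring of `COC(=O)O[C:3]1=[CH:5][C@@H:9](OC)[C:6]1=O` has four carbon atoms. C3 carries the methyl carbonate group through an oxygen and is double-bonded to C5, which bears one hydrogen. C9, next to C5, carries a methoxy group and a hydrogen. C6 is the ring's carbonyl carbon, joined to both C3 and C9. The right side shows an open chain, `CO/[CH:9]=[CH:5]\[C:3](=[C:6]=O)OC(=O)OC`. Comparing the two sides, C6-C9 breaks, C6-C3 rises to a double bond, C5-C9 rises to a double bond and C3-C5 drops to a single bond. C6 becomes the central carbon of a ketene.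

As drawn, from left to right, this step is an electrocyclic ring opening of a cyclobutenone to a vinylketene.

The forecaster reasoned that the methoxy group on C9 would rotate inward to reach the product as drawn. It expected this sense of rotation to be disfavoured for an alkoxy group, with a penalty on top of the barrier of opening the ring. The forecaster thought a ketene a poor functional group beside a conjugated cyclic enone. It expected the inward methoxy group to add repulsion with the ketene, and it expected the opened product to lie above the reactant.

Energies are given in electronic energy at ωB97M-V/def2-TZVP//B3LYP-D3(BJ)/def2-SVP in the gas phase, unless something else is named, and a barrier is counted from the reactant at its lowest located minimum.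

The calculation gives a barrier of 41.4 kcal/mol in electronic energy above the reactant at its lowest located minimum at ωB97M-V/def2-TZVP//B3LYP-D3(BJ)/def2-SVP in the gas phase for this saddle point. The blind forecast of 34.0 kcal/mol for the barrier in electronic energy above the reactant at its lowest located minimum at ωB97M-V/def2-TZVP//B3LYP-D3(BJ)/def2-SVP in the gas phase lies 7.4 kcal/mol under the calculated value.

The same saddle point can now be quoted on a ladder of other kinds of energy. The first rung holds a barrier of 39.7 kcal/mol in electronic energy with zero-point energy above the reactant at its lowest located minimum at ωB97M-V/def2-TZVP//B3LYP-D3(BJ)/def2-SVP in the gas phase. The second rung holds a barrier of 39.7 kcal/mol in enthalpy above the reactant at its lowest located minimum at ωB97M-V/def2-TZVP//B3LYP-D3(BJ)/def2-SVP in the gas phase. The third rung holds a barrier of 40.0 kcal/mol in free energy (harmonic, 1 atm) above the reactant at its lowest located minimum at ωB97M-V/def2-TZVP//B3LYP-D3(BJ)/def2-SVP in the gas phase.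

The treatment of low modes after Grimme gives each vibration an entropy between that of a harmonic oscillator and that of a free rotor, closer to the rotor the softer the vibration, while zero-point energy and enthalpy stay harmonic. With that treatment the calculation arrives at a barrier of 39.9 kcal/mol in free energy (low modes after Grimme, 1 atm) above the reactant at its lowest located minimum at ωB97M-V/def2-TZVP//B3LYP-D3(BJ)/def2-SVP in the gas phase.

The last change is the standard state, from a pressure reference to a molar one. The harmonic figure becomes a barrier of 40.0 kcal/mol in free energy (harmonic, 1 M) above the reactant at its lowest located minimum at ωB97M-V/def2-TZVP//B3LYP-D3(BJ)/def2-SVP in the gas phase. The figure with low modes becomes a barrier of 39.9 kcal/mol in free energy (low modes after Grimme, 1 M) above the reactant at its lowest located minimum at ωB97M-V/def2-TZVP//B3LYP-D3(BJ)/def2-SVP in the gas phase.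

What remains is where the step leads. The ring opening ends with a reaction energy of 5.7 kcal/mol in electronic energy between the minima at the two ends of the path at ωB97M-V/def2-TZVP//B3LYP-D3(BJ)/def2-SVP in the gas phase. Beside it stands a reaction energy of 1.0 kcal/mol in electronic energy between the minima at the two ends of the path at B3LYP-D3(BJ)/def2-SVP in the gas phase. The calculation also has a reaction energy of 6.0 kcal/mol in electronic energy between the separate, relaxed molecules of the two sides at ωB97M-V/def2-TZVP//B3LYP-D3(BJ)/def2-SVP in the gas phase. The blind forecast of 8.0 kcal/mol for the reaction energy in electronic energy between the separate, relaxed molecules of the two sides at ωB97M-V/def2-TZVP//B3LYP-D3(BJ)/def2-SVP in the gas phase lies 2.0 kcal/mol over the calculated value and counts as a hit.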